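The bonds to make and break, as drawn in `CC1(C2CC2)CC[C:4](=[O+:5][O-:2])[CH2:7]C1>>C[C@]1(C2CC2)CC[C:4]([O:5][OH:2])=[CH:7]C1`, are H7-O2, which forms, and H7-C7, which breaks. The left side is a six-membered carbon ring. One ring carbon carries a methyl group and a cyclopropyl group, and the ring carbon opposite it, C4, carries the chain of O5 and O2, with a formal plus charge on O5 and a formal minus charge on O2. C7 is a ring neighbour of C4, and it holds H7. On the right side the former H7 sits on O2, the formal charges are gone, C7-C4 has risen to a double bond and C4-O5 has dropped to a single bond. As drawn, from left to right, this step is a 1,4-shift of a hydrogen from the syn alkyl group of a carbonyl oxide to its end oxygen.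

Anyone planning around this step has two plain questions. How high is the barrier for moving H7 across? And how much does that number depend on the level a person picks? The saddle point and the minima on both sides were optimised once, at B3LYP-D3(BJ)/def2-SVP in gas phase, and every other level is a single point on those structures.

Unless something else is named, barriers are counted from the reactant at its lowest located minimum and given in electronic energy, in the gas phase, at B3LYP-D3(BJ)/def2-SVP. On that footing the calculation has a 14.9 kcal/mol barrier in electronic energy above the reactant at its lowest located minimum at B3LYP-D3(BJ)/def2-SVP in the gas phase. The single point that keeps the basis set of the optimisation comes out with a 15.0 kcal/mol barrier in electronic energy above the reactant at its lowest located minimum at B3LYP/def2-SVP//B3LYP-D3(BJ)/def2-SVP in the gas phase. A different basis set brings a 17.5 kcal/mol barrier in electronic energy above the reactant at its lowest located minimum at B3LYP-D3(BJ)/6-31G(d)//B3LYP-D3(BJ)/def2-SVP in the gas phase. Two further functionals complete the series. The first of them yields a 14.3 kcal/mol barrier in electronic energy above the reactant at its lowest located minimum at PBE0-D3(BJ)/def2-TZVP//B3LYP-D3(BJ)/def2-SVP in the gas phase. The second yields a 14.7 kcal/mol barrier in electronic energy above the reactant at its lowest located minimum at ωB97M-V/def2-TZVP//B3LYP-D3(BJ)/def2-SVP in the gas phase.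

What about the whole step, from the left structure to the right one? The level of the optimisation puts down a reaction energy that comes to -18.8 kcal/mol in electronic energy between the reactant and the product, each at its lowest located minimum at B3LYP-D3(BJ)/def2-SVP in the gas phase. The single point on the same basis set shows a reaction energy that comes to -18.8 kcal/mol in electronic energy between the reactant and the product, each at its lowest located minimum at B3LYP/def2-SVP//B3LYP-D3(BJ)/def2-SVP in the gas phase. The different basis set brings a reaction energy that comes to -15.3 kcal/mol in electronic energy between the reactant and the product, each at its lowest located minimum at B3LYP-D3(BJ)/6-31G(d)//B3LYP-D3(BJ)/def2-SVP in the gas phase. The two further functionals come out with a reaction energy that comes to -18.2 kcal/mol in electronic energy between the reactant and the product, each at its lowest located minimum at PBE0-D3(BJ)/def2-TZVP//B3LYP-D3(BJ)/def2-SVP in the gas phase and a reaction energy that comes to -21.1 kcal/mol in electronic energy between the reactant and the product, each at its lowest located minimum at ωB97M-V/def2-TZVP//B3LYP-D3(BJ)/def2-SVP in the gas phase.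

Back to the barrier, the number a chemist reaches for, with each single point set against the level of the optimisation and the levels taken in the same order. From B3LYP-D3(BJ)/def2-SVP to B3LYP/def2-SVP//B3LYP-D3(BJ)/def2-SVP the barrier, counted from the reactant at its lowest located minimum, moves by 0.1 kcal/mol: the two values count as about the same; both barriers are in electronic energy in the gas phase. Then the change of basis set: from B3LYP-D3(BJ)/def2-SVP to B3LYP-D3(BJ)/6-31G(d)//B3LYP-D3(BJ)/def2-SVP the barrier, counted from the reactant at its lowest located minimum, rises by 2.6 kcal/mol; both barriers are in electronic energy in the gas phase. Now the two further functionals. From B3LYP-D3(BJ)/def2-SVP to PBE0-D3(BJ)/def2-TZVP//B3LYP-D3(BJ)/def2-SVP the barrier, counted from the reactant at its lowest located minimum, moves by 0.6 kcal/mol: the two values count as about the same; both barriers are in electronic energy in the gas phase. And for the last level, from B3LYP-D3(BJ)/def2-SVP to ωB97M-V/def2-TZVP//B3LYP-D3(BJ)/def2-SVP the barrier, counted from the reactant at its lowest located minimum, moves by 0.2 kcal/mol: the two values count as about the same; both barriers are in electronic energy in the gas phase.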